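I start with what goes in: `[CH:4]#[C:2]Cc1cccnc1` and `C[S:7][OH:9]`. The same two molecules feed both paths. The first is an alkyne joined through a methylene link to a pyridine ring. The second has sulfur carrying a methyl group and O9, and O9 carries H9. I look at the alkyne. C4 is the terminal carbon and holds one hydrogen. C2 holds the methylene link.

One path is drawn as `c1cncc(C[C:2]#[CH:4])c1.C[S:7][OH:9]>>C[S@@:7](/[CH:4]=[CH:2]/Cc1cccnc1)=[O:9]`. Here C4-S7 forms, C2-H9 forms, and O9-H9 breaks, all in the same step. Its product is `C[S@](=O)/C=C/Cc1cccnc1`, with sulfur on the terminal alkene carbon.

The other path is drawn as `c1cncc(C[C:2]#[CH:4])c1.C[S:7][OH:9]>>C[S@:7]([C:2](Cc1cccnc1)=[CH2:4])=[O:9]`. Now C2-S7 forms, C4-H9 forms, and O9-H9 breaks. Its product is `[CH2:4]=[C:2](Cc1cccnc1)[S@@:7](C)=[O:9]`, with sulfur on the carbon that holds the link, and a methylene end at C4.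

So the fork is simple. Each path makes one carbon-sulfur bond and one carbon-hydrogen bond, and each breaks one oxygen-hydrogen bond. Only the two alkyne carbons swap jobs. The paths take their names from the carbon that receives sulfur.

What is open? How long are the changing bonds at each saddle point? How high is each barrier? Which carbon takes sulfur? How is charge spread over the two alkyne carbons?

I follow the route that puts S7 on C4. Its saddle point shows C2-H9 at 1.49 Å and C4-S7 at 2.34 Å and O9-H9 at 1.14 Å at the transition state of the sulfur at less substituted carbon path. Those are the three bonds I care about, all caught in motion.

Now the route that puts S7 on C2. The optimised structure there has C4-H9 at 1.45 Å and C2-S7 at 2.37 Å and O9-H9 at 1.16 Å at the transition state of the sulfur at more substituted carbon path. The same three kinds of bond appear, with C2 and C4 in swapped roles.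

Next, the heights of these two saddle points. Unless something else is named, barriers are counted from the separated molecules and given in electronic energy, in the gas phase, at ωB97M-V/def2-TZVP//B3LYP-D3(BJ)/def2-SVP. Setting the routes on that common scale, from the sulfur at more substituted carbon path to the sulfur at less substituted carbon path the barrier in electronic energy above the separated molecules at ωB97M-V/def2-TZVP//B3LYP-D3(BJ)/def2-SVP in the gas phase goes up by 4.5 kcal/mol, from 10.7 kcal/mol to 15.2 kcal/mol.

That settles the fork: the sulfur at more substituted carbon path is favoured over the sulfur at less substituted carbon path, of the paths computed.

What sets the two saddle points apart? I take it one question at a time, and I fix my terms for progress and charge: the charges are IAO charges and the bond orders are of Wiberg's kind, in the IAO basis, at B3LYP-D3(BJ)/def2-SVP.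

Where does each saddle point stand along its path? The transition state of the sulfur at less substituted carbon path is early, and the transition state of the sulfur at more substituted carbon path is central.

How does the moving hydrogen stand between its old and new partners? O9-H9 and C2-H9 are about equally far along at the transition state of the sulfur at less substituted carbon path. At the transition state of the sulfur at more substituted carbon path, O9-H9 and C4-H9 are about equally far along.

Some features I can set aside: the two paths are about the same in the O9-H9 distance, the charge on O9 and the charge on H9, all at the transition state.

That leaves the atoms whose jobs differ. I look at the carbons and at sulfur. On the route to C4, the saddle point carries -0.22 e on C4 at the transition state of the sulfur at less substituted carbon path, -0.18 e on C2 and 0.64 e on S7. On the route to C2, the saddle point carries -0.36 e on C4 at the transition state of the sulfur at more substituted carbon path, -0.03 e on C2 and 0.62 e on S7.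

Now the far side of each path, the two alkene products. The reaction energy in electronic energy between the separate, relaxed molecules of the two sides at ωB97M-V/def2-TZVP//B3LYP-D3(BJ)/def2-SVP in the gas phase on the sulfur at more substituted carbon path, -32.2 kcal/mol, and that on the sulfur at less substituted carbon path, -31.9 kcal/mol, are about the same.

One view of the two barriers remains, and I put it beside the gap above: the barrier in electronic energy above the separated molecules at B3LYP-D3(BJ)/def2-SVP in the gas phase on the sulfur at more substituted carbon path, 4.3 kcal/mol, is lower than that on the sulfur at less substituted carbon path, 9.5 kcal/mol.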